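How far is the barrier of the step `CO[C:2]([CH:4]=[CH2:7])=[CH2:8].C1CC1[C:1](C1CC1)=[S:6]>>CO[C:2]1=[CH:4][CH2:7][S:6][C:1](C2CC2)(C2CC2)[CH2:8]1` corrected between its two kinds of energy, and what margin belongs on a further step of its class?

A methoxy group sits on C2, an inner diene carbon next to the terminal methylene C8. The other inner carbon, C4, bears one hydrogen and is joined to the terminal methylene C7. Two cyclopropyl groups sit on C1, the carbon of the thiocarbonyl group, and S6 is bonded to C1 alone. As drawn, from left to right, this step is a hetero-Diels-Alder reaction of a diene with a thiocarbonyl compound.

The diene is the chain C8, C2, C4, C7, with double bonds at C8-C2 and C4-C7 and a single bond at C2-C4. The partner brings the double bond C1-S6. Two bonds form, C8-C1 and C7-S6. C8-C2 drops to a single bond, C4-C7 drops to a single bond, C1-S6 drops to a single bond, and C2-C4 rises to a double bond. The new ring has six members, five carbons and one sulfur. In it C1 is a saturated carbon bearing both cyclopropyl groups, S6 is a sulfur bonded to C1 and C7, C7 and C8 are methylene groups, and C2 is an alkene carbon bearing the methoxy group.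

Measured from the separated molecules, the two barriers share one level, B3LYP-D3(BJ)/def2-SVP, which also gave geometries and harmonic frequencies; each gas counts as ideal, 1 atm, 298.15 K; in this class two molecules meet at the saddle point. To the electronic barrier are added the changes in zero-point energy and thermal enthalpy and the entropy term, which is minus the temperature times the change in entropy. This step shows 8.7 kcal/mol as electronic barrier and 23.9 kcal/mol in free energy, hence a correction of +15.2 kcal/mol. By itself the entropy term is +14.5 kcal/mol: two molecules that moved freely are one unit at the saddle point, and that motion is now vibration. With 148 of the class's steps counted the median correction is +14.7 kcal/mol; four in five range from +13.8 kcal/mol to +15.8 kcal/mol; the step told here lies inside that range. An estimate for a further step of the class: its electronic barrier and 14.7 kcal/mol on top, give or take 1.1 kcal/mol; at least four counted steps in five bear that out. Tried on this step: 8.7 kcal/mol and 14.7 kcal/mol add up to 23.4 kcal/mol; the calculation gives 23.9 kcal/mol: 0.5 kcal/mol off, inside the margin.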